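`C[SiH:7](C)[C@H:3]1[CH:8]=[CH:5][CH:9]=[C:4]1C(=O)C(F)(F)F`

I begin with the drawing. The ring has five carbons. A dimethylsilyl group sits on C3, the one saturated ring carbon. C3 has two ring neighbours, C8 and C4. C8 carries only a hydrogen, and C4 carries the trifluoroacetyl group. So the silyl group starts right next to the acyl group.

Here is the step: `C[SiH:7](C)[C@H:3]1[CH:8]=[CH:5][CH:9]=[C:4]1C(=O)C(F)(F)F>>C[SiH:7](C)[C@@H:8]1[CH:3]=[C:4](C(=O)C(F)(F)F)[CH:9]=[CH:5]1`.

As drawn, from left to right, this step is a [1,5]-sigmatropic shift of a silyl group around a cyclopentadiene ring.

I track the bonds. Si7-C3 breaks and Si7-C8 forms. C3-C4 rises to a double bond, and C5-C9 rises to a double bond. C8-C5 drops to a single bond, and C9-C4 drops to a single bond.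

What should that cost? From the structures one would expect silicon to slide easily to C8 through a cyclic transition state. The forecaster reasoned that the carbon-silicon bond was weak and long. It expected the acyl and trifluoromethyl groups to stabilize negative charge developing on the ring.

And the balance of the two ends? The forecaster reasoned that the silyl and acyl groups would hamper each other as neighbours in the reactant. It expected relief once the silyl group had moved one position away. It expected the carbonyl to conjugate slightly better with the ring in the reactant. The forecaster judged that these two effects would roughly cancel and that the step would end slightly downhill.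

Now I need a yardstick. Barriers are counted from the reactant at its lowest located minimum; unless something else is named they are given in electronic energy, in the gas phase, at ωB97M-V/def2-TZVP//B3LYP-D3(BJ)/def2-SVP.

I take the bare saddle point first. The calculation arrives at a barrier in electronic energy above the reactant at its lowest located minimum at ωB97M-V/def2-TZVP//B3LYP-D3(BJ)/def2-SVP in the gas phase that comes to 11.9 kcal/mol. Concerning the climb, the blind forecast of 14.0 kcal/mol for the barrier in electronic energy above the reactant at its lowest located minimum at ωB97M-V/def2-TZVP//B3LYP-D3(BJ)/def2-SVP in the gas phase came out 2.1 kcal/mol too high.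

Now I go through the kinds of energy. Zero-point energy goes on first, and I get a barrier in electronic energy with zero-point energy above the reactant at its lowest located minimum at ωB97M-V/def2-TZVP//B3LYP-D3(BJ)/def2-SVP in the gas phase that comes to 11.7 kcal/mol. Enthalpy comes next, with a barrier in enthalpy above the reactant at its lowest located minimum at ωB97M-V/def2-TZVP//B3LYP-D3(BJ)/def2-SVP in the gas phase that comes to 11.3 kcal/mol.

The free energy of activation is the difference in Gibbs free energy between the saddle point and the reactant, the quantity that enters the rate of the step. Here I reach a barrier in free energy (harmonic, 1 atm) above the reactant at its lowest located minimum at ωB97M-V/def2-TZVP//B3LYP-D3(BJ)/def2-SVP in the gas phase that comes to 12.5 kcal/mol. Going from electronic energy to free energy (harmonic, 1 atm) at B3LYP-D3(BJ)/def2-SVP in the gas phase moves the barrier, counted from the reactant at its lowest located minimum, by 0.6 kcal/mol, which counts as about the same.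

The low modes get their own treatment, and that yields a barrier in free energy (low modes after Grimme, 1 atm) above the reactant at its lowest located minimum at ωB97M-V/def2-TZVP//B3LYP-D3(BJ)/def2-SVP in the gas phase that comes to 12.3 kcal/mol. The standard state is the last thing I vary. The harmonic route then shows a barrier in free energy (harmonic, 1 M) above the reactant at its lowest located minimum at ωB97M-V/def2-TZVP//B3LYP-D3(BJ)/def2-SVP in the gas phase that comes to 12.5 kcal/mol. The low-mode route shows a barrier in free energy (low modes after Grimme, 1 M) above the reactant at its lowest located minimum at ωB97M-V/def2-TZVP//B3LYP-D3(BJ)/def2-SVP in the gas phase that comes to 12.3 kcal/mol.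

Now I turn to where the step leads. The step has a 2.7 kcal/mol reaction energy in electronic energy between the minima at the two ends of the path at ωB97M-V/def2-TZVP//B3LYP-D3(BJ)/def2-SVP in the gas phase. It also has a 4.4 kcal/mol reaction energy in electronic energy between the minima at the two ends of the path at B3LYP-D3(BJ)/def2-SVP in the gas phase. It carries a 1.8 kcal/mol reaction energy in electronic energy between the separate, relaxed molecules of the two sides at ωB97M-V/def2-TZVP//B3LYP-D3(BJ)/def2-SVP in the gas phase. The blind forecast of -1.5 kcal/mol for the reaction energy in electronic energy between the separate, relaxed molecules of the two sides at ωB97M-V/def2-TZVP//B3LYP-D3(BJ)/def2-SVP in the gas phase came out 3.3 kcal/mol too low.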